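Take a look at the structures before anything else: `O=[N+]([O-])c1ccc(/[N:7]=[CH:6]/[C:9](C(F)(F)F)=[N+:8]=[N-:4])cc1>>O=[N+]([O-])c1ccc(-[n:7]2[n:4][n:8][c:9](C(F)(F)F)[cH:6]2)cc1`. What sits on the reacting atoms? N7 carries a para-nitrophenyl ring and is double-bonded to C6, which bears one hydrogen. C6 is joined to C9, the diazo carbon, and C9 carries the trifluoromethyl group. N8 stands on C9, and N4, the terminal nitrogen of the diazo group, stands on N8 with nothing else on it. You can see that the N7-N4 bond forms in this step. The product has a five-membered ring. As drawn, from left to right, this step is a ring closure of an alpha-diazoimine to a 1,2,3-triazole.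

What would you estimate from that alone? The forecaster reasoned that the chief cost would be bringing N4 and N7 to bonding distance and giving up some conjugation of the open chain. It reasoned that the nitro-bearing ring should make the lone pair on N7 less available and should push the barrier up slightly. The forecaster reasoned that a diazo compound starts high in energy and that closing it to a triazole ring should release that energy. It expected the electron-poor aryl group to temper that release only slightly.

How high is the barrier, then? Energies are given in electronic energy at ωB97M-V/def2-TZVP//B3LYP-D3(BJ)/def2-SVP in the gas phase and a barrier is counted from the minimum at the reactant end of the path, unless something else is named. The climb to the saddle point comes out as an 8.9 kcal/mol barrier at ωB97M-V/def2-TZVP//B3LYP-D3(BJ)/def2-SVP in the gas phase, in electronic energy, above the minimum at the reactant end of the path. The blind forecast of 14.0 kcal/mol for the barrier in electronic energy above the minimum at the reactant end of the path at ωB97M-V/def2-TZVP//B3LYP-D3(BJ)/def2-SVP in the gas phase turned out 5.1 kcal/mol too high.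

How much of that barrier hangs on the level? Hold the structures still and swap the level: one set of structures, the saddle point and the minima on both sides as optimised at B3LYP-D3(BJ)/def2-SVP, gives a barrier in electronic energy above the minimum at the reactant end of the path in the gas phase of 6.3 kcal/mol at B3LYP-D3(BJ)/def2-SVP, 6.7 kcal/mol at B3LYP/6-31G(d), 6.1 kcal/mol at B3LYP-D3(BJ)/6-31G(d), 7.5 kcal/mol at B3LYP-D3(BJ)/def2-TZVP and 8.9 kcal/mol at ωB97M-V/def2-TZVP. Now compare these values with the one from the level of the geometries, one pair at a time. In your first pair, from B3LYP-D3(BJ)/def2-SVP to B3LYP/6-31G(d)//B3LYP-D3(BJ)/def2-SVP the barrier, counted from the minimum at the reactant end of the path, moves by 0.4 kcal/mol: the two values count as about the same; both barriers are in electronic energy in the gas phase. In the second pair, from B3LYP-D3(BJ)/def2-SVP to B3LYP-D3(BJ)/6-31G(d)//B3LYP-D3(BJ)/def2-SVP the barrier, counted from the minimum at the reactant end of the path, moves by 0.2 kcal/mol: the two values count as about the same; both barriers are in electronic energy in the gas phase. In the third pair, from B3LYP-D3(BJ)/def2-SVP to B3LYP-D3(BJ)/def2-TZVP//B3LYP-D3(BJ)/def2-SVP the barrier, counted from the minimum at the reactant end of the path, rises by 1.2 kcal/mol; both barriers are in electronic energy in the gas phase.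

Where does the step lead once the ring has closed? The closure delivers a -17.7 kcal/mol reaction energy at B3LYP-D3(BJ)/def2-SVP in the gas phase, in electronic energy, between the minima at the two ends of the path. The same two minima give a -22.1 kcal/mol reaction energy at ωB97M-V/def2-TZVP//B3LYP-D3(BJ)/def2-SVP in the gas phase, in electronic energy, between the minima at the two ends of the path. The blind forecast of -38.0 kcal/mol for the reaction energy in electronic energy between the minima at the two ends of the path at ωB97M-V/def2-TZVP//B3LYP-D3(BJ)/def2-SVP in the gas phase turned out 15.9 kcal/mol too low.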